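Bonds to make and break in `CCC[CH2:1][CH2:8][Se@:7](C)=[O:4]>>CCC[CH:1]=[CH2:8].C[Se:7][OH:4]`: H1-O4 is new on the product side, H1-C1 and C8-Se7 are gone. The step drawn here, read from left to right, is a selenoxide syn elimination. The reactant `CCC[CH2:1][CH2:8][Se@:7](C)=[O:4]` is methyl pentyl selenoxide. Se7 is a stereocentre as drawn, carrying a methyl group, O4 on a double bond, and the pentyl chain through C8. C8 is the methylene next to selenium, with two hydrogens of its own. C1 is the next carbon along the chain: a methylene whose two hydrogens are H1 and an unlabelled one, and which carries a propyl chain. On the product side stand two molecules. `[CH2:8]=[CH:1]CCC` is the alkene pentene: C1-C8 rises to a double bond, with C8 a terminal methylene and C1 holding the propyl chain and a hydrogen. `C[Se:7][OH:4]` is the selenenic acid: Se7 bears the methyl group and a single bond to O4, and O4 carries the former H1.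

The energies are electronic, in the gas phase; reaction energies are differences between the separate, relaxed molecules of the two sides; the geometries come from B3LYP-D3(BJ)/def2-SVP and stay the same at both levels. The reaction energy of this step is 0.5 kcal/mol at M06-2X/def2-TZVP, 1.1 kcal/mol at ωB97M-V/def2-TZVP: a shift of +0.6 kcal/mol. Over 99 counted steps of this class, shifts run from +0.6 kcal/mol to +1.4 kcal/mol in eight cases of ten, with a median of +1.0 kcal/mol; among those counted, this step lies at the lower end of that span. As to a further step of the class, its reaction energy at M06-2X/def2-TZVP plus 1.0 kcal/mol stands for the one at ωB97M-V/def2-TZVP, allowing 0.4 kcal/mol, that span's farthest reach from its median; what the margin covers is the shift's spread among the counted steps, not the error of either level. Applied to this step, the rule turns 0.5 kcal/mol into 1.5 kcal/mol (plus 1.0 kcal/mol); the calculation at ωB97M-V/def2-TZVP has 1.1 kcal/mol, 0.4 kcal/mol away, inside the margin.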